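A carbonyl azide group and a propyl group stand on the benzene ring of the reactant, meta to each other, in the reaction as drawn: `CCCc1ccc[c:5]([C:9](=O)[N:4]=[N+:3]=[N-:6])c1>>CCCc1ccc[c:5]([N:4]=[C:9]=O)c1.[N:3]#[N:6]`. The step drawn here, read from left to right, is a Curtius rearrangement. The reactant `CCCc1ccc[c:5]([C:9](=O)[N:4]=[N+:3]=[N-:6])c1` is an aryl carbonyl azide. Ring carbon C5 bears the carbonyl carbon C9 through a single bond, and C9 also bears the carbonyl oxygen and the azide nitrogen N4, which gives C9 three neighbours and no hydrogen. The azide is a chain of three nitrogen atoms, N4, N3 and N6, drawn with two double bonds: N4 carries no formal charge, the middle atom N3 a positive one and the terminal atom N6 a negative one. The propyl chain stands two ring bonds away from C5 and is part of no bond that changes; the remaining four ring positions carry hydrogen. Two bonds break in the step: C5-C9, the link between the ring and the carbonyl carbon, and N4-N3, the link between N4 and the outer two nitrogen atoms. One bond forms, C5-N4, which gives the ring carbon a nitrogen neighbour in place of a carbon neighbour. The step gives two molecules. N3 and N6 leave as dinitrogen `[N:3]#[N:6]`, in which N3-N6 rises to a triple bond and both formal charges are gone. The other product `CCCc1ccc[c:5]([N:4]=[C:9]=O)c1` is an aryl isocyanate: new in it are the C5-N4 bond and the C9-N4 double bond, and C9 now bears N4 and the oxygen alone. Geometries from B3LYP-D3(BJ)/def2-SVP; on them electronic energies in the gas phase, barriers from the reactant at its lowest located minimum. The barrier of this step: 41.0 kcal/mol at B3LYP-D3(BJ)/def2-SVP; 34.2 kcal/mol at B3LYP-D3(BJ)/def2-TZVP; the move, -6.8 kcal/mol. That move has a median of -5.7 kcal/mol in its class (203 steps computed alike) and runs from -6.8 kcal/mol to -5.2 kcal/mol in eight of ten: this step lies at the lower edge of that span. A next step of this class computed alike: its barrier at B3LYP-D3(BJ)/def2-SVP plus the class's median, give or take 1.1 kcal/mol, is what to expect at B3LYP-D3(BJ)/def2-TZVP: it held in eight of ten or more of these steps. For this step the sum is 35.3 kcal/mol and the barrier at B3LYP-D3(BJ)/def2-TZVP 34.2 kcal/mol: 1.1 kcal/mol apart, within the allowance.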